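Looking at `C[Si](C)(C)O/[CH:4]=[CH:7]/[CH2:5][SiH3:9]>>C[Si](C)(C)O[C@H:4]([CH:7]=[CH2:5])[SiH3:9]`, the job comes down to one bond made and one bond broken: Si9-C4 forms and Si9-C5 breaks. The step drawn here, read from left to right, is a 1,3-silyl shift of an allylsilane. The reactant, `C[Si](C)(C)O/[CH:4]=[CH:7]/[CH2:5][SiH3:9]`, is a chain of three carbons with an oxygen at one end and a silyl group at the other. C4 sits at the oxygen end and carries one hydrogen. Its oxygen is joined to a silicon bearing three methyl groups. C4 is double-bonded to C7, which also carries one hydrogen, and the drawing places the oxygen and C5 trans across that double bond. C5 is a methylene carbon, joined to C7 by a single bond and carrying Si9. Si9 bears three hydrogens, and it keeps all three in the step. Its carbon partner changes from C5 to C4, the far end of the three-carbon chain. The double bond of the chain changes place as well: C5-C7 rises to a double bond and C7-C4 drops to a single bond. The carbon-oxygen bond at C4 and the oxygen-silicon bond next to it stand unchanged in both drawings, and the three methyl groups stay where they are. What is new in the product, `[CH2:5]=[CH:7][C@H:4]([SiH3:9])O[Si](C)(C)C`, is a vinyl group at C4, with C5 now a terminal methylene carbon bearing two hydrogens. C4 now bears the oxygen, one hydrogen, Si9 and C7, four different groups, and it is drawn as a stereocentre of one configuration. On geometries from B3LYP-D3(BJ)/def2-SVP throughout: electronic energies in the gas phase, with barriers from the reactant at its lowest located minimum. The barrier of this step: 52.4 kcal/mol at M06-2X/def2-TZVP; 53.7 kcal/mol at ωB97M-V/def2-TZVP; the move, +1.3 kcal/mol. Eight of ten of the 138 steps of its class computed alike show a move between +1.1 kcal/mol and +2.0 kcal/mol, with a median of +1.5 kcal/mol: this step lies inside that span. Add the class's median to a barrier at M06-2X/def2-TZVP: in eight of ten or more of these steps the sum lay within 0.5 kcal/mol of the barrier at ωB97M-V/def2-TZVP; on a next step of the class allow for as much. On this step itself 52.4 kcal/mol with the median added gives 53.9 kcal/mol, 0.2 kcal/mol from the 53.7 kcal/mol at ωB97M-V/def2-TZVP: within that allowance; without the median added the miss is 1.3 kcal/mol; this step is one of the 138 steps counted.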